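`C[C:8](N)=[O:3].C=[CH:1][CH:2](C)[NH2:6]`

On C8 of `C[C:8](N)=[O:3]` sit a methyl group and an amino group, beside the double bond to O3. On C2 of `C=[CH:1][CH:2](C)[NH2:6]` sit a methyl group, one hydrogen, the nitrogen N6 and the vinyl carbon C1; N6 carries H6 and one further hydrogen. The step as drawn is `C[C:8](N)=[O:3].C=[CH:1][CH:2](C)[NH2:6]>>[H]/[N:6]=[CH:2]/C.C=[CH:1][C:8](C)(N)[OH:3]`.

In this step a carbon-carbon bond forms, a hydrogen-oxygen bond forms, a carbon-carbon bond breaks, a hydrogen-nitrogen bond breaks, a carbon-nitrogen single bond becomes a double bond and a carbon-oxygen double bond becomes a single bond; the steps of its class, steps that start from two molecules, taken from a public data set and computed anew, all share this pattern of bonds between the same elements. Membership goes by the changing bonds and by which of them share an atom, not by what else the molecules bear; the largest member has 10 non-hydrogen atoms.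

What happens to the carbon skeleton? C2-C1 breaks and C1-C8 forms, which hands the vinyl group from C2 to C8.

What happens at the nitrogen and the oxygen? N6-H6 breaks and H6-O3 forms, which hands H6 from nitrogen to oxygen. C2-N6 rises to a double bond, and C8-O3 drops to a single bond.

How are the reacting atoms arranged at the saddle point? C1, C2, N6, H6, O3 and C8 form a ring of six atoms there.

What do the products bear? In the imine `[H]/[N:6]=[CH:2]/C`, C2 now bears its methyl group, one hydrogen and a double bond to N6. In `C=[CH:1][C:8](C)(N)[OH:3]`, C8 now bears the vinyl group and a hydroxyl group made of O3 and the former H6, beside its methyl and amino groups.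

Gas phase, electronic energies, barriers from the separated molecules; the geometries come from B3LYP-D3(BJ)/def2-SVP.

+10.4 kcal/mol: by so much this step's barrier moves from B3LYP-D3(BJ)/def2-SVP, 64.5 kcal/mol, to ωB97M-V/def2-TZVP, 74.9 kcal/mol. Over 98 steps of the class, computed alike, that change has a median of +10.1 kcal/mol; its middle eight tenths run from +8.2 kcal/mol to +12.1 kcal/mol: this step lies inside that span. What carries over to a next step computed alike is the barrier at B3LYP-D3(BJ)/def2-SVP plus the class's median, with an allowance of 2.0 kcal/mol, as an estimate of the barrier at ωB97M-V/def2-TZVP: the sum lay that near in eight of ten or more of the steps counted. Taken as it is, this step's barrier at B3LYP-D3(BJ)/def2-SVP misses the one at ωB97M-V/def2-TZVP by 10.4 kcal/mol; with the median added it reads 74.6 kcal/mol and misses by 0.3 kcal/mol: within the allowance. The 98 steps counted include this step.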